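Notes to self, reading only the drawing. On the small partner, `[CH:7]#[N+:1][O-:4]`, C7 carries one hydrogen and is bonded to N1. N1 bears the formal plus charge, and O4, the end atom, bears the formal minus charge. This molecule has three non-hydrogen atoms and no other substituent. On the other partner, `O=C1CC[CH:6]=[C:5]1Br`, C5 carries the bromine and is bonded to the ketone carbon, which puts the carbonyl group right next to C5. C6 carries one hydrogen and is bonded to a ring methylene group, and a second methylene group links that one to the ketone carbon. The ring of this molecule has five carbons, and its one carbon-carbon double bond joins C5 and C6.

The whole change is `[CH:7]#[N+:1][O-:4].O=C1CC[CH:6]=[C:5]1Br>>O=C1CC[C@H:6]2[O:4][N:1]=[CH:7][C@@:5]12Br`. The carbon end of the small partner attaches to the bromine-bearing carbon, so C7-C5 forms. Its oxygen end attaches to the other alkene carbon, so O4-C6 forms. In the same step, C5-C6 drops to a single bond and C7-N1 drops to a double bond. No atom is lost: everything in both molecules is still there in the product.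

The product is `O=C1CC[C@H:6]2[O:4][N:1]=[CH:7][C@@:5]12Br`. It has a new five-membered ring made of C5, C7, N1, O4 and C6, and this ring shares C5 and C6 with the old carbon ring. The bromine stays on C5, whose other neighbours are now the ketone carbon, C6 and C7. C6 keeps its hydrogen and its methylene neighbour, and O4 sits in the new ring between N1 and C6. C7 keeps its hydrogen. The ketone and both methylene groups are unchanged, and the formal charges are gone. C5 and C6 are both drawn as stereocentres.

A card of this reaction's class is counted over 34 reactions that we have computed ourselves, each with a path that joins its two ends; each is, as drawn, a 1,3-dipolar cycloaddition of a nitrile oxide to an alkene; all of them pair a nitrile oxide with a cyclic enone, and have 10 to 12 non-hydrogen atoms in all. Energies are electronic energies at ωB97M-V/def2-TZVP//B3LYP-D3(BJ)/def2-SVP in the gas phase; a barrier counts from the separated molecules. Eight of ten barriers of the card lie between 8.8 kcal/mol and 15.0 kcal/mol; the median is 12.2 kcal/mol. How far such an estimate carries, the members show: left out in turn and given the median of the others, they are missed by 2.3 kcal/mol on the mean; for 41% of them the estimate lies within two kcal/mol. Made without this reaction, the estimate is 12.0 kcal/mol. The calculation gives a barrier of 14.2 kcal/mol. This barrier lies inside the span in which eight of ten of the card's barriers lie. The estimate came out 2.2 kcal/mol too low, a miss about as large as the card's mean error of 2.3 kcal/mol. At the saddle point, C7-C5: between 2.11 Å and 2.26 Å in eight of ten of the card's reactions, 2.21 Å by the card's estimate, 2.17 Å in the calculation; O4-C6: between 2.16 Å and 2.56 Å in eight of ten of the card's reactions, 2.31 Å by the card's estimate, 2.23 Å in the calculation. Judged by how far the bond changes have come, the transition state is early.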